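The bonds to be made and broken are read from the reaction as drawn, `CC(C)(C)CC[S@H+:7][SiH2-:6]>>CC(C)(C)CC[S:7][SiH3:6]`: Si6-H7 forms and S7-H7 breaks. The step drawn here, read from left to right, is a shift of a hydrogen from sulfur to silicon in the Lewis adduct of a silylene with a single thiol molecule, the second half of the insertion into the S-H bond, computed in the gas phase. The reactant carries opposite formal charges on two directly bonded atoms. S7 holds the positive charge and has three substituents: H7, Si6 and a carbon chain of two methylene groups ending in a tert-butyl group. The labelled drawing gives S7 a defined configuration in the reactant. Si6 holds the negative charge and bears two hydrogens, with S7 as its third substituent. H7 is the one hydrogen on S7, and it is attached to neither silicon nor carbon in the reactant. In the product, the new Si6-H7 bond gives Si6 three hydrogens, S7 bears the carbon chain and Si6, and neither atom has a formal charge. One level throughout, B3LYP-D3(BJ)/def2-SVP, geometries and harmonic frequencies included; 298.15 K, an ideal gas at 1 atm; in this class one molecule passes through the saddle point; each barrier is taken from the reactant at its lowest located minimum. A free energy of activation holds more than the electronic barrier: the changes in zero-point energy and thermal enthalpy, and the entropy change times minus the temperature. The correction of -2.0 kcal/mol carries this step's electronic barrier, 15.8 kcal/mol, to the barrier in free energy, 13.8 kcal/mol. A median correction of -2.2 kcal/mol comes from 141 counted steps of the class; the range -2.8 kcal/mol to -1.7 kcal/mol covers four of five; the step told here lies inside that range. On a further step of the class take 2.2 kcal/mol off the electronic barrier and keep a margin of 0.6 kcal/mol: that held in at least four of five counted steps. For this step the median correction gives 13.6 kcal/mol, the computed barrier 13.8 kcal/mol: a gap of 0.2 kcal/mol, inside the margin.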